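`CC[c:6]1o[cH:1][cH:9][cH:4]1.NC(=O)[CH:5]=[CH2:3]`

Start with the ring in which the bonds change: at the saddle point the reacting atoms C6, C4, C9, C1, C5 and C3 make a ring of six atoms, in an endo approach with the amide carbonyl group s-cis to the C3-C5 double bond. Where do these atoms come from? C6, C4, C9 and C1 are the four carbon atoms of the furan `CC[c:6]1o[cH:1][cH:9][cH:4]1`, with the ethyl group on C6. C5 and C3 are the alkene carbon atoms of the amide `NC(=O)[CH:5]=[CH2:3]`, and you find the amide group on C5.

Now read the changes off the drawn structures. C6-C3 forms and C1-C5 forms. C6-C4 drops to a single bond, and C9-C1 drops to a single bond. C4-C9 rises to a double bond. C3-C5 drops to a single bond. What comes out? The bicyclic ether `CC[C@:6]12O[C@H:1]([CH:9]=[CH:4]1)[C@H:5](C(N)=O)[CH2:3]2`, in which the ring oxygen bridges C6 and C1.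

The saddle point and the minima on both sides were optimised at B3LYP-D3(BJ)/def2-SVP; each other level named below is a single point on those geometries. Before you meet an energy, note the convention: energies are given in electronic energy at B3LYP-D3(BJ)/def2-SVP in the gas phase, unless something else is named, and a barrier is counted from the separated molecules.

Two questions are open. How high is the barrier? And by how much does that number differ when you read it at another level?

Take the shifts to begin with, and keep the same name while exchanging the basis set. In electronic energy in the gas phase, the change from B3LYP-D3(BJ)/def2-SVP to B3LYP-D3(BJ)/6-31G(d)//B3LYP-D3(BJ)/def2-SVP moves the barrier, counted from the separated molecules, by 0.6 kcal/mol, which counts as about the same. Then turn to the remaining level. In electronic energy in the gas phase, the change from B3LYP-D3(BJ)/def2-SVP to M06-2X/6-31G(d)//B3LYP-D3(BJ)/def2-SVP moves the barrier, counted from the separated molecules, by 0.2 kcal/mol, which counts as about the same.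

Now you can look at the barriers themselves, in the same order of levels: with the saddle point and the minima on both sides kept as optimised at B3LYP-D3(BJ)/def2-SVP, the barrier in electronic energy above the separated molecules in the gas phase comes to 14.4 kcal/mol at B3LYP-D3(BJ)/def2-SVP, 13.8 kcal/mol at B3LYP-D3(BJ)/6-31G(d) and 14.2 kcal/mol at M06-2X/6-31G(d).

What about the energy of the reaction? At the level of the geometries the calculation finds a -10.4 kcal/mol reaction energy in electronic energy between the separate, relaxed molecules of the two sides at B3LYP-D3(BJ)/def2-SVP in the gas phase. With the other basis set you get a -11.9 kcal/mol reaction energy in electronic energy between the separate, relaxed molecules of the two sides at B3LYP-D3(BJ)/6-31G(d)//B3LYP-D3(BJ)/def2-SVP in the gas phase. The remaining single points yield a -16.4 kcal/mol reaction energy in electronic energy between the separate, relaxed molecules of the two sides at M06-2X/6-31G(d)//B3LYP-D3(BJ)/def2-SVP in the gas phase.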